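The question is which bonds change in the step `C[B:8](C)[C@@H:2]1[CH:5]=[CH:7][CH:6]=[C:3]1C(F)(F)F>>C[B:8](C)[C@H:5]1[CH:2]=[C:3](C(F)(F)F)[CH:6]=[CH:7]1`, and where its barrier stands among those of its class. The step drawn here, read from left to right, is a [1,5]-sigmatropic shift of a boryl group around a cyclopentadiene ring. The bond B8-C5 has to form and the bond B8-C2 has to break. Four ring bonds change their order in the same step: C2-C3 rises to a double bond, C7-C6 rises to a double bond, C5-C7 drops to a single bond and C6-C3 drops to a single bond.

The reactant is a five-membered carbon ring whose atoms run C2, C5, C7, C6, C3 and back to C2. C2 is its one saturated ring carbon and bears a hydrogen and the boron atom B8, and B8 carries two methyl groups. The ring's two double bonds are C5-C7 and C6-C3, joined by the single bond C7-C6. C3 bears the trifluoromethyl group and is bonded to C2 on one side. C5 is bonded to C2 on the other side and bears a hydrogen, as do C6 and C7. The atom that receives the boron is therefore a direct ring neighbour of the atom that gives it up, and the bond C2-C5 links the two on both sides of the reaction.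

In the product, C5 is the saturated ring carbon and bears a hydrogen and the dimethylboryl group, while C2 bears a hydrogen alone. The trifluoromethyl group stands on C3, now a carbon of the new double bond C2-C3, with C2 lying between C3 and the boron-bearing C5.

Geometries from B3LYP-D3(BJ)/def2-SVP; on them electronic energies in the gas phase, barriers from the reactant at its lowest located minimum. At M06-2X/def2-TZVP this step's barrier is 4.5 kcal/mol, at ωB97M-V/def2-TZVP 5.5 kcal/mol: a move by +1.0 kcal/mol. Of its class 38 steps are computed alike: for them that move has a median of +0.7 kcal/mol, and eight of ten lie between 0.0 kcal/mol and +0.9 kcal/mol: this step lies over the upper end of that span. In eight of ten or more of these steps the class's median, added to the barrier at M06-2X/def2-TZVP, gave the barrier at ωB97M-V/def2-TZVP to within 0.7 kcal/mol: on a next step of the class computed alike allow for that much. This step's own sum, 5.2 kcal/mol, misses its barrier at ωB97M-V/def2-TZVP by 0.3 kcal/mol: within the allowance; the allowance is the longer of the span's two sides, so a step beyond the span's nearer end can still lie within the allowance; with nothing added the two barriers lie 1.0 kcal/mol apart; this step is itself among the 38 steps counted.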